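The oxazol-2-yl member: `C[C:8](=[O:5])[C:4](c1ncco1)=[C:2]=[O:10].[CH2:9]=[O:6]>>C[C:8]1=[C:4](c2ncco2)[C:2](=[O:10])[O:6][CH2:9][O:5]1`. The ethyl member: `CC[C:4](=[C:2]=[O:10])[C:8](C)=[O:5].[CH2:9]=[O:6]>>CC[C:4]1=[C:8](C)[O:5][CH2:9][O:6][C:2]1=[O:10]`.

The two reactions shown share their class: either one, taken from left to right as drawn, is a [4+2] cycloaddition of an alpha-oxoketene with a carbonyl compound to a 1,3-dioxin-4-one.

Single change between the two: the group on C4, an oxazol-2-yl group in the oxazol-2-yl member and an ethyl group in the ethyl member. Left-hand side, both members: an alpha-oxoketene and formaldehyde as two separate molecules. In the alpha-oxoketene, C4 stands between the ketene carbon C2, which carries O10, and the ketone carbon C8, which carries O5 and a methyl group. Formaldehyde is C9 double-bonded to O6. Right-hand side, both members: one molecule with a six-membered ring. That ring runs C8, C4, C2, O6, C9, O5, and O10 is the carbonyl oxygen on C2. The new bonds are O5-C9 and C2-O6. O5-C8 drops to a single bond, C4-C2 drops to a single bond, and C9-O6 drops to a single bond. C8-C4 rises to a double bond. The changed group is bonded directly to C4 on both sides, so it stands on an atom whose bonds change. On the left, C4 is double-bonded to C2 and single-bonded to C8; on the right, it is a ring atom double-bonded to C8 and single-bonded to C2.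

Both reaction energies are defined alike: the difference between the separate, relaxed molecules of the two sides, with the left-hand side subtracted; structures are not part of the comparison: reactants and products are those of B3LYP-D3(BJ)/def2-SVP, and so are the harmonic frequencies; only the kind of energy changes; level and medium stay B3LYP-D3(BJ)/def2-SVP and the gas phase; a difference of 1.0 kcal/mol or less is too close to call; above that, the lower reaction energy is the more negative or less positive one; in the free energies the temperature is 298.15 K and each molecule is an ideal gas at 1 atm; two molecules end as one in both reactions: translation and rotation are given up for vibration, a loss of entropy that the free energy counts and the electronic energy does not.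

The oxazol-2-yl member has a reaction energy of -36.9 kcal/mol in electronic energy, the ethyl member one of -37.0 kcal/mol: too close to call, the difference being 0.1 kcal/mol.

In free energy, -18.6 kcal/mol is computed as the reaction energy of the oxazol-2-yl member, -17.2 kcal/mol as that of the ethyl member: a difference of 1.4 kcal/mol, and the oxazol-2-yl member lies lower.

The ethyl member's reaction energy less the oxazol-2-yl member's equals the energy of an exchange on paper, in which the ethyl member's reaction runs forwards and the oxazol-2-yl member's backwards.

The shifts from electronic energy to free energy are +18.3 kcal/mol (the oxazol-2-yl member) and +19.8 kcal/mol (the ethyl member); with its sign, the difference is -0.1 kcal/mol before and +1.4 kcal/mol after the change, 1.5 kcal/mol apart.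

In this class, where 824 pairs of 468 reactions are counted, this change of the kind of energy shifts a reaction energy by 19.7 kcal/mol and the difference within a pair by 0.4 kcal/mol, median sizes; in eight pairs out of ten the difference changes by at most 0.8 kcal/mol; of 551 pairs with a lower member in electronic energy, that member is still the lower in free energy in 498, the other one in 3, and the call is too close in 50; this pair is one of the pairs counted for the class.

For a pair of the class that was not counted, take the difference as it stands in electronic energy and use that value in free energy: eight pairs out of ten stay within 0.8 kcal/mol; in 498 of the 551 ranked pairs the lower member stays the same; one reaction energy alone shifts by 19.7 kcal/mol in the median, at least double the 0.4 kcal/mol of a difference; what is measured is the change of the kind of energy, not the error of the harmonic treatment.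

Held against that rule, this pair's difference changes by 1.5 kcal/mol, outside the rule's 0.8 kcal/mol; and a ranking is possible in free energy (the oxazol-2-yl member lower) but not in electronic energy.

How often such an estimate holds was counted on some computed cases of the class; for further cases it may hold less often.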